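`C[Se][C@H]1C[C@:6]2(C)[N:3]=[CH:9][C@H:2]1[N:1]=[N:7]2>>C[Se][C@H]1C[C:6](C)=[N:3][CH:9]=[CH:2]1.[N:1]#[N:7]`

`C[C@H]1C[C@:6]2(C)[N:3]=[CH:9][C@H:2]1[N:1]=[N:7]2>>C[C@H]1C[C:6](C)=[N:3][CH:9]=[CH:2]1.[N:1]#[N:7]`

Taken from left to right as drawn, each of the two reactions is a retro-Diels-Alder loss of dinitrogen from the bridged adduct of an azine and an alkene or allene.

The two structures differ in one group: the methylseleno member carries a methylseleno group on the ring carbon where the methyl member carries a methyl group. The left-hand side of each reaction is a single bridged molecule with bridgeheads C2 and C6, linked by three bridges of two atoms each: N1 and N7; N3 and C9; and a methylene with the carbon that bears the changed group. The right-hand side of each reaction is two molecules: a single ring of six atoms that contains N3, and dinitrogen, made up of N1 and N7. In both reactions, C6-N7 and N1-C2 break. C6-N3 and C2-C9 each rise to a double bond, N1-N7 rises to a triple bond, and C9-N3 drops to a single bond. The changed group stands on none of the atoms whose bonds change. On the left-hand side, its carbon is bonded to the bridgehead C2 and is one methylene away from the bridgehead C6. On the right-hand side, the same carbon is bonded to C2, now a member of the new double bond to C9, and the methylene still separates it from C6.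

Two reaction energies within 1.0 kcal/mol of each other are too close to call; otherwise the more negative one is named as the lower; right-hand side less left-hand side, taken between the separate, relaxed molecules of the two sides: that is either member's reaction energy; gas phase and electronic energy are common to the four reaction energies; the same structures, those optimised at B3LYP-D3(BJ)/def2-SVP, are used at both levels.

At B3LYP/def2-SVP, -40.6 kcal/mol is computed as the reaction energy of the methylseleno member, -37.1 kcal/mol as that of the methyl member: a difference of 3.5 kcal/mol, and the methylseleno member lies lower.

For the reaction energy at B3LYP-D3(BJ)/def2-SVP the calculation returns -35.9 kcal/mol for the methylseleno member and -31.9 kcal/mol for the methyl member, so that the methylseleno member lies 4.0 kcal/mol lower.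

Run the methyl member's reaction forwards and the methylseleno member's backwards, on paper: the energy of that exchange is the methyl member's reaction energy less the methylseleno member's.

From B3LYP/def2-SVP to B3LYP-D3(BJ)/def2-SVP, +4.7 kcal/mol is the shift of the methylseleno member's reaction energy and +5.2 kcal/mol that of the methyl member's; with its sign, the difference is +3.5 kcal/mol before and +4.0 kcal/mol after the change, 0.5 kcal/mol apart.

Within the class (416 counted pairs from 385 reactions), this change of level shifts a reaction energy by 5.3 kcal/mol and the difference within a pair by 0.3 kcal/mol, median sizes; in eight pairs out of ten the difference changes by at most 0.6 kcal/mol; ranking is possible at B3LYP/def2-SVP for 199 pairs: at B3LYP-D3(BJ)/def2-SVP the ranking comes out the same in 170, opposite in none, too close to call in 29; this pair is one of the pairs counted for the class.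

On a further pair from this class, no correction is applied: the difference at B3LYP/def2-SVP is taken over at B3LYP-D3(BJ)/def2-SVP, and eight times out of ten that misses by 0.6 kcal/mol or less; of the 199 ranked pairs the ranking survives in 170; single reaction energies are shifted at least twice as much, 5.3 kcal/mol against 0.3 kcal/mol in the median; the accuracy of either level is not what these counts test.

Carried over unchanged, this pair's difference would be off by 0.5 kcal/mol, within the 0.6 kcal/mol allowed; at B3LYP/def2-SVP as at B3LYP-D3(BJ)/def2-SVP, the lower reaction energy belongs to the methylseleno member.

How often such an estimate holds was counted on some computed cases of the class; for further cases it may hold less often.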